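What could the forecaster see, and what stayed hidden from it? It had the structures, the bonds that change, the level and the medium; every number of the calculation stayed hidden. The step as drawn is `Clc1cccc(-[c:8]2[n:2][n:3][n:9](-c3ccccc3)[n:7]2)c1>>Clc1cccc([C:8]#[N+:7][N-:9]c2ccccc2)c1.[N:2]#[N:3]`. The step drawn here, read from left to right, is a loss of dinitrogen from a 2,5-disubstituted tetrazole to a nitrile imine.

The reactant carries a five-membered ring of one carbon and four nitrogens. Read around the ring, the atoms run C8, N2, N3, N9, N7. The chlorophenyl group is bonded to C8, and the phenyl group to N9. Two bonds break in the drawing, C8-N2 and N9-N3, so N2 and N3 leave as dinitrogen. The atoms C8, N7 and N9 remain as a chain, drawn with a triple bond from C8 to N7, a formal plus on N7 and a formal minus on N9.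

From these structures alone, what should the barrier depend on? The forecaster reasoned that the main cost would be the opening of the stabilised ring. It thought the ring would have to distort strongly before the dinitrogen and the nitrile imine gave anything back. The forecaster judged that the two ring substituents would lower that cost only somewhat. And what should the saddle point look like? The forecaster expected both bonds to be stretched beyond their ring values, and it assumed that neither would be severed yet. It reasoned that N9-N3 would stretch further than C8-N2, since it thought the nitrogen-nitrogen link the weaker one. The forecaster pictured both bonds roughly midway between bonded and separated, and it concluded that the transition state would be central.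

Each of these claims needs its own test, and the height of the climb comes up for testing at once. Any energy needs a convention. Barriers are counted from the reactant at its lowest located minimum; unless something else is named they are given in free energy (harmonic, 1 atm), in the gas phase, at ωB97X-D/def2-TZVP//B3LYP-D3(BJ)/def2-SVP. How high is the climb, then? On the geometries optimised at B3LYP-D3(BJ)/def2-SVP, the saddle point's and those of the minima on both sides, the barrier in free energy (harmonic, 1 atm) above the reactant at its lowest located minimum in the gas phase comes to 34.2 kcal/mol at B3LYP-D3(BJ)/def2-SVP, 33.8 kcal/mol at B3LYP-D3(BJ)/6-31G(d), 43.9 kcal/mol at M06-2X/6-31G(d), 40.5 kcal/mol at PBE0-D3(BJ)/def2-TZVP and 42.7 kcal/mol at ωB97X-D/def2-TZVP. The blind forecast of 38.0 kcal/mol for the barrier in free energy (harmonic, 1 atm) above the reactant at its lowest located minimum at ωB97X-D/def2-TZVP//B3LYP-D3(BJ)/def2-SVP in the gas phase came out 4.7 kcal/mol too low. The product side of the step needs a number too, and the calculation has a reaction energy in free energy (harmonic, 1 atm) between the separate, relaxed molecules of the two sides at ωB97X-D/def2-TZVP//B3LYP-D3(BJ)/def2-SVP in the gas phase that comes to 5.7 kcal/mol.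

Next, the geometry: how far apart are the atoms at the top? Take the ring bond at C8. The ring begins with a C8-N2 distance of 1.36 Å at the reactant end of the path, and the optimised saddle point has a C8-N2 distance of 1.80 Å at the transition state. The forecast of 2.05 Å for C8-N2 came out 0.25 Å too long. The ring bond at N9 needs the same two numbers. Here the path starts from an N9-N3 distance of 1.33 Å at the reactant end of the path, and the saddle point has an N9-N3 distance of 2.23 Å at the transition state. For this bond, the forecast of 2.20 Å for N9-N3 came out 0.03 Å too short, which counts as a hit.

A distance says nothing directly about how much bonding remains, so what measure can answer that? By bond order is meant the Wiberg bond order in the IAO basis, by charge the IAO charge, at B3LYP-D3(BJ)/def2-SVP. At the saddle point the two breaking bonds stand as C8-N2 with a bond order of 0.51 at the transition state and N9-N3 with a bond order of 0.28. Alongside them stand C8-N7 with a bond order of 1.84 and N3-N2 with a bond order of 2.55.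

Where does the charge go on the way up? The nitrogen bearing the phenyl group starts as N9 with a charge of 0.16 e at the reactant end of the path and appears at the top as N9 with a charge of -0.17 e at the transition state. The departing nitrogen bonded to the ring carbon starts as N2 with a charge of -0.21 e at the reactant end of the path and appears at the top as N2 with a charge of -0.04 e at the transition state.

Is the path one event or several? The path runs in one stage. As for the sequence of the two ring bonds, along the path N9-N3 changes before C8-N2. How far has each come at the top? C8-N2 has made 61% of its change in bond order at the transition state, and N9-N3 has made 78% of its change in bond order. The two breaking bonds have made 70% of their change in bond order on average. On the position of the saddle point along the path, the blind forecast that the transition state would be central does not hold: the transition state is late.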